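Student: Which bonds change between this azide and this alkyne, and where on the path does the transition state lie?

Tutor: Let us start with the bonds that have to be made, and read them off the reaction as drawn: `N#CC[N:3]=[N+:1]=[N-:9].FC(F)C[C:5]#[CH:2]>>N#CC[n:3]1[n:1][n:9][cH:2][c:5]1CC(F)F`. Two bonds form, N3-C5 and N9-C2, and no bond is drawn as breaking. Take the left side atom by atom. In the azide, N3 carries the cyanomethyl group, N1 is the central nitrogen, and N9 is the terminal nitrogen. In the alkyne, C2 is the carbon that bears the hydrogen, and C5 is the carbon that bears the difluoroethyl chain. The triple bond C5-C2 joins these two carbons.

The right side holds a five-membered ring. Walk round it atom by atom: N3 to N1, N1 to N9, N9 to C2, C2 to C5, and C5 back to N3. N3-N1, N1-N9 and C5-C2 stay in place as ring bonds. The cyanomethyl group stays on N3. The difluoroethyl chain stays on C5, the ring neighbour of N3. The hydrogen stays on C2, the ring neighbour of N9. The cyano group and the two fluorines are drawn alike on both sides.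

The step drawn here, read from left to right, is a 1,3-dipolar cycloaddition of an azide to an alkyne.

Now to the path, and two conventions come with its numbers. Unless something else is named, an energy here is an electronic energy at B3LYP-D3(BJ)/def2-SVP in the gas phase and a barrier is counted from the complex of the two partners. Also, by bond order is meant the Wiberg bond order in the IAO basis. The path runs in one stage.

Keep your eye on two pairs of atoms from here on, N3 with C5 and N9 with C2. Once 4% of the stretch of the path in which the bonds change lies behind, the electronic energy at B3LYP-D3(BJ)/def2-SVP in the gas phase has come to 13.2 kcal/mol above the complex of the two partners; N3-C5 measures 2.48 Å (bond order 0.08), N9-C2 measures 2.46 Å (0.08).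

Where does the transition state lie? The transition state lies at 29% of the stretch of the path in which the bonds change.

How high is it? In the calculation this saddle point comes with a barrier of 19.0 kcal/mol in electronic energy above the complex of the two partners at B3LYP-D3(BJ)/def2-SVP in the gas phase. Beside it stands a barrier of 23.6 kcal/mol in electronic energy above the complex of the two partners at ωB97M-V/def2-TZVP//B3LYP-D3(BJ)/def2-SVP in the gas phase.

How far have the bond changes come at that saddle point? Judged by how far the bond changes have come at the transition state, 22% on average (under 40% early, over 60% late), the transition state is early; the per cent of the stretch says where it lies on the way, which is another measure.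

The bonds to look at next are again N3-C5 and N9-C2. Once 73% of the stretch of the path in which the bonds change lies behind, the electronic energy at B3LYP-D3(BJ)/def2-SVP in the gas phase has come to 19.2 kcal/mol below the complex of the two partners; N3-C5 measures 1.79 Å (bond order 0.83), N9-C2 measures 1.60 Å (1.00). The point at 73% of that stretch is not the path's end: its energy stands 49.7 kcal/mol above the minimum at the product end of the path. The step as a whole carries a -68.9 kcal/mol reaction energy in electronic energy between the minima at the two ends of the path at B3LYP-D3(BJ)/def2-SVP in the gas phase.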